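One group is all that separates our two structures: the trifluoromethoxy member is `FC(F)(F)OCC1(Cl)N=N1` and the trimethylsiloxy member is `C[Si](C)(C)OCC1(Cl)N=N1`. Let us read them slowly. Both carry a three-membered ring of one carbon and two nitrogens, with a chlorine on that carbon and a side chain that runs through a methylene carbon to an oxygen. The varied group hangs on that oxygen.

Now we write out the reaction of the first member: `FC(F)(F)OC[C@@:5]1([Cl:9])[N:4]=[N:7]1>>FC(F)(F)OC[C:5][Cl:9].[N:4]#[N:7]`. C5-N4 breaks and C5-N7 breaks, dinitrogen leaves, and C5 keeps its chlorine and its methylene carbon. The second member does the same on the board. Where does our change sit, then? It touches none of the reacting atoms: the oxygen and the methylene carbon stand between the varied group and C5.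

That leaves us with some open questions. How high is the barrier in each member? What do the two ring bonds look like at each transition state? Where does each step end?

We need our terms for the energies on the board: the level is ωB97M-V/def2-TZVP//B3LYP-D3(BJ)/def2-SVP in the gas phase and the energies are given in electronic energy, unless something else is named; a barrier is counted from the reactant at its lowest located minimum. For the barrier itself, the calculation finds that going from the trifluoromethoxy member to the trimethylsiloxy member raises the barrier in electronic energy above the reactant at its lowest located minimum at ωB97M-V/def2-TZVP//B3LYP-D3(BJ)/def2-SVP in the gas phase by 2.0 kcal/mol, from 31.4 kcal/mol to 33.4 kcal/mol.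

Now we look at the ring bonds, one member at a time, beginning with the trifluoromethoxy member: C5-N4 at the transition state of the trifluoromethoxy member, 2.06 Å, is longer than C5-N7, 1.76 Å. Turning to the trimethylsiloxy member, C5-N7 at the transition state of the trimethylsiloxy member, 1.77 Å, is shorter than C5-N4, 2.06 Å.

How far has each ring bond changed in the two saddle points? The bond orders are of Wiberg's kind, in the IAO basis, at B3LYP-D3(BJ)/def2-SVP. With both structures side by side, the two members are about the same in the C5-N4 distance, the C5-N7 distance, the share of its change in bond order that C5-N4 has made and the share of its change in bond order that C5-N7 has made, all at the transition state. Placing each saddle point on the path between its two ends, the transition state is central in both members.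

And the ends of the two steps? Each gives dinitrogen and a fragment that keeps the side chain, `FC(F)(F)OC[C]Cl` in one case and `C[Si](C)(C)OC[C]Cl` in the other. The trifluoromethoxy member comes to a reaction energy of 5.5 kcal/mol in electronic energy between the separate, relaxed molecules of the two sides at ωB97M-V/def2-TZVP//B3LYP-D3(BJ)/def2-SVP in the gas phase for the trifluoromethoxy member. For the trimethylsiloxy member the computed value is a reaction energy of 6.5 kcal/mol in electronic energy between the separate, relaxed molecules of the two sides at ωB97M-V/def2-TZVP//B3LYP-D3(BJ)/def2-SVP in the gas phase for the trimethylsiloxy member.

A final comparison of the barriers goes on the board: the barrier in electronic energy above the reactant at its lowest located minimum at B3LYP-D3(BJ)/def2-SVP in the gas phase for the trimethylsiloxy member, 32.9 kcal/mol, is higher than that for the trifluoromethoxy member, 31.8 kcal/mol.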